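Take the groups on the reacting atoms in `C[C@@:6]12[C@H](C=O)[C@@H](C(F)(F)F)[C@@H:2]([N:5]=[N:9]1)[N:1]=[N:7]2>>C[C:6]1=[N:9][N:5]=[CH:2][C@H](C(F)(F)F)[C@H]1C=O.[N:1]#[N:7]`. The step drawn here, read from left to right, is a retro-Diels-Alder loss of dinitrogen from the bicyclic adduct of an azine and an alkene.

The reactant `C[C@:6]12[N:7]=[N:1][C@H:2]([N:5]=[N:9]1)[C@H](C(F)(F)F)[C@H]2C=O` has two bridgehead carbons, C6 and C2. C6 carries a methyl group and C2 carries a hydrogen. Three links join these two carbons. One link is a pair of nitrogens joined by a double bond, with N7 on C6 and N1 on C2. The second is a like pair, with N9 on C6 and N5 on C2. The third is a link of two carbons: the one next to C6 bears a formyl group, and the one next to C2 bears a trifluoromethyl group. Any two of the three links make up a six-membered ring with the bridgeheads.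

Two bonds break, C6-N7 and N1-C2. This releases N1 and N7 as dinitrogen, `[N:1]#[N:7]`, in which N7-N1 is a triple bond. The other product is `C[C:6]1=[N:9][N:5]=[CH:2][C@H](C(F)(F)F)[C@H]1C=O`, a single six-membered ring. In it, C6-N9 rises to a double bond at the methyl-bearing end, C2-N5 rises to a double bond at the hydrogen-bearing end, and N5-N9 drops to a single bond.

Geometries from B3LYP-D3(BJ)/def2-SVP; on them electronic energies in the gas phase, barriers from the reactant at its lowest located minimum. This step's barrier reads 8.8 kcal/mol at B3LYP-D3(BJ)/def2-SVP and 7.3 kcal/mol at B3LYP-D3(BJ)/def2-TZVP, a move by -1.5 kcal/mol. Among the 376 steps of its class computed alike the median move is -1.3 kcal/mol; between -1.5 kcal/mol and -1.1 kcal/mol lie eight of ten: this step lies at the lower edge of that span. Take the barrier at B3LYP-D3(BJ)/def2-SVP of a next step computed alike and add the median of its class; the barrier at B3LYP-D3(BJ)/def2-TZVP should lie within 0.2 kcal/mol of that: the sum lay that near in eight of ten or more of the steps counted. Taken as it is, this step's barrier at B3LYP-D3(BJ)/def2-SVP misses the one at B3LYP-D3(BJ)/def2-TZVP by 1.5 kcal/mol; with the median added it reads 7.5 kcal/mol and misses by 0.2 kcal/mol: within the allowance. This step is one of the 376 steps counted.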